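`[CH2:1]=[CH2:8].C/[CH:6]=[N:9]/[OH:2]`

C6 carries a methyl group and H6, and N9 next to it carries the hydroxyl oxygen O2: that is `C/C=N/O`. The partner `[CH2:1]=[CH2:8]` has hydrogens alone on C1 and C8. Drawn in full, with labels on the reacting atoms: `[CH2:1]=[CH2:8].C/[CH:6]=[N:9]/[OH:2]>>C[C:6]#[N:9].[CH3:1][CH2:8][OH:2]`.

Reading the two sides against each other: H6 has to move from C6 to C1, and O2 has to move from N9 to C8. So two bonds form, C1-H6 and C8-O2, and two break, H6-C6 and O2-N9. C6-N9 rises to a triple bond and C8-C1 drops to a single bond. The reacting atoms make a ring of six atoms at the transition state.

Now what one might say from the structures alone. The forecaster reasoned that with nothing charged and no intermediate needed the path should run through a single transition state in one stage. The forecaster argued that an unactivated alkene and a hydrogen neither acidic nor weakly held should gain little from polarization. It reasoned that breaking a carbon-hydrogen bond and a nitrogen-oxygen bond at once should make this a thermally demanding process. It thought the nitrogen-oxygen bond weak and the carbon-hydrogen bond strong, so O2-N9 should change before H6-C6. The forecaster concluded that the transition state should lie near the middle of the path, with two bonds traded for two bonds.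

Now the path, and the conventions for reading it. Energies are given in electronic energy at B3LYP-D3(BJ)/def2-SVP in the gas phase, unless something else is named, and a barrier is counted from the complex of the two partners, and by bond order is meant the Wiberg bond order in the IAO basis.

Watch the four bonds to H6 and O2 on the climb: 27% into the stretch of the path in which the bonds change, the electronic energy at B3LYP-D3(BJ)/def2-SVP in the gas phase stands at 56.5 kcal/mol above the complex of the two partners; C1-H6 is 1.84 Å long (bond order 0.06), C8-O2 is 2.10 Å long (0.15), H6-C6 is 1.10 Å long (0.84), O2-N9 is 1.84 Å long (0.84).

Where does the transition state lie? The transition state comes at 49% of the stretch of the path in which the bonds change. The blind forecast that the transition state would be central holds: judged by how far the bond changes have come at the transition state, 42% on average (under 40% early, over 60% late), the transition state is central; the per cent of the stretch says where it lies on the way, which is another measure.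

How high is that saddle point? The calculation gives a 79.6 kcal/mol barrier in electronic energy above the complex of the two partners at ωB97M-V/def2-TZVP//B3LYP-D3(BJ)/def2-SVP in the gas phase. Along the path itself the figure is a 70.8 kcal/mol barrier in electronic energy above the complex of the two partners at B3LYP-D3(BJ)/def2-SVP in the gas phase. The blind forecast of 45.0 kcal/mol for the barrier in electronic energy above the complex of the two partners at B3LYP-D3(BJ)/def2-SVP in the gas phase was 25.8 kcal/mol too low.

Do the bonds change together or one after the other? The blind forecast that O2-N9 would change before H6-C6 along the path stays open: the calculation does not settle it. For the two breaking bonds, O2-N9 reaches half of its change at 48% of the stretch of the path in which the bonds change, and H6-C6 reaches half of its change at 53% of that stretch. The two forming bonds belong in these notes too: C1-H6 reaches half of its change at 55% of that stretch, and C8-O2 reaches half of its change at 50% of that stretch.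

On the shape of the path, the blind forecast that the path would run in one stage holds: the path runs in one stage.

Then the same four bonds once more, on the way down: 96% into the stretch of the path in which the bonds change, the electronic energy at B3LYP-D3(BJ)/def2-SVP in the gas phase stands at 16.1 kcal/mol above the complex of the two partners; C1-H6 is 1.10 Å long (bond order 0.90), C8-O2 is 1.66 Å long (0.92), H6-C6 is 1.84 Å long (0.05), O2-N9 is 2.14 Å long (0.07).

The point at 96% of that stretch is not the path's end: its energy stands 62.2 kcal/mol above the minimum at the product end of the path. Across the whole path there is a reaction energy of -46.1 kcal/mol in electronic energy between the minima at the two ends of the path at B3LYP-D3(BJ)/def2-SVP in the gas phase.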